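`C#[C:4][C:9](N)(N=C)[C-:8]=[NH2+:3]`

Student: In this rearrangement the ethynyl group seems to hop from one carbon to its neighbour; how do I follow that along the path?

Start with the bonds that have to be made and broken. C8-C4 forms and C9-C4 breaks. Those are the two changes in connectivity, and you can read them straight from the labelled reaction `C#[C:4][C:9](N)(N=C)[C-:8]=[NH2+:3]>>C#[C:4]/[C:8]([NH2:3])=[C:9](\N)N=C`. In the reactant `C#[C:4][C:9](N)([C-:8]=[NH2+:3])N=C`, C4 is the inner carbon of the ethynyl group and it is attached to C9. C9 also carries an amino group and the nitrogen of a methylene imine unit, and it is bonded to C8. C8 is drawn with a negative formal charge and a double bond to N3, which is drawn with a positive formal charge. In the product `C#[C:4]/[C:8]([NH2:3])=[C:9](\N)N=C`, C4 sits on C8, the formal charges are gone, and N3 is an ordinary amino nitrogen. C9-C8 rises to a double bond. C8-N3 drops to a single bond. C4, C8 and C9 are the three atoms involved in the shift, so on the way across they make up a ring of three atoms.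

That leaves several things open. How high is the top of the path? Where along the path does the top lie? How do the two bonds to C4 stand there?

Two conventions come in at this stage. On energies, barriers are counted from the minimum at the reactant end of the path; unless something else is named they are given in electronic energy, in the gas phase, at B3LYP-D3(BJ)/def2-SVP. On the bonds, by bond order is meant the Wiberg bond order in the IAO basis, by charge the IAO charge.

Now walk along from the reactant end and keep your eye on C4 and its two partners. Look at the top itself: the calculation gives that at 46% of the stretch of the path in which the bonds change the electronic energy at B3LYP-D3(BJ)/def2-SVP in the gas phase is 20.6 kcal/mol above the minimum at the reactant end of the path, with C8-C4 at 1.69 Å (bond order 0.62), C9-C4 at 1.64 Å (0.66). As for its place, judged by how far the bond changes have come, the transition state is central. To weigh the two bonds against each other, note that at the transition state, C8-C4 is further along than C9-C4. Is there any resting point on the way across? According to the calculation, the path runs in one stage.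

Next, look at the product end of the stretch, again at the two distances from C4. There the calculation gives that at 98% of the stretch of the path in which the bonds change the electronic energy at B3LYP-D3(BJ)/def2-SVP in the gas phase is 0.1 kcal/mol above the minimum at the reactant end of the path, with C8-C4 at 1.43 Å (bond order 1.14), C9-C4 at 2.08 Å (0.12).

Finally the height of the step as a single figure. The path's own top corresponds to a barrier in electronic energy above the minimum at the reactant end of the path at B3LYP-D3(BJ)/def2-SVP in the gas phase that comes to 20.6 kcal/mol. On the same geometries the calculation also gives a barrier in electronic energy above the minimum at the reactant end of the path at ωB97M-V/def2-TZVP//B3LYP-D3(BJ)/def2-SVP in the gas phase that comes to 26.8 kcal/mol.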